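How high is the barrier of this step, and how far does the number differ from one level of theory to another?

Let us start with the drawing: `COC[N:5]=[N+:4]=[N-:1].C[C:8]#[C:9]c1ccco1>>COC[n:5]1[n:4][n:1][c:9](-c2ccco2)[c:8]1C`. On the azide side, N5 carries a methoxymethyl group, N4 is the middle nitrogen and N1 is the end of the chain. On the alkyne side, C8 carries a methyl group, and C9 carries a furan ring, attached through the ring carbon next to the oxygen. Two bonds must form, N5-C8 and N1-C9, and they close a ring of five atoms: three nitrogens and two carbons.

As drawn, from left to right, this step is a 1,3-dipolar cycloaddition of an azide to an alkyne.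

The saddle point and the minima on both sides were optimised at B3LYP-D3(BJ)/def2-SVP, and every other level here is a single point on those geometries. What barrier does the geometry's own level give? What do the other levels give on the same geometries? And how far does each stand from the geometry's own level?

One convention comes before any number: unless the sentence names something else, read every energy as electronic energy at B3LYP-D3(BJ)/def2-SVP in the gas phase and every barrier as measured from the separated molecules. The calculation finds a 13.6 kcal/mol barrier above the separated molecules, in electronic energy at B3LYP-D3(BJ)/def2-SVP in the gas phase.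

Now the other levels, beginning with one that keeps the same basis set, which yields a 21.3 kcal/mol barrier above the separated molecules, in electronic energy at B3LYP/def2-SVP//B3LYP-D3(BJ)/def2-SVP in the gas phase. Three levels share a second basis set. The one of these taken up here gives a 21.8 kcal/mol barrier above the separated molecules, in electronic energy at M06-2X/def2-TZVP//B3LYP-D3(BJ)/def2-SVP in the gas phase. Next to it comes a 17.3 kcal/mol barrier above the separated molecules, in electronic energy at PBE0-D3(BJ)/def2-TZVP//B3LYP-D3(BJ)/def2-SVP in the gas phase. The third of the three has a 19.1 kcal/mol barrier above the separated molecules, in electronic energy at ωB97M-V/def2-TZVP//B3LYP-D3(BJ)/def2-SVP in the gas phase. One level remains, with a basis set of its own, and it gives an 18.9 kcal/mol barrier above the separated molecules, in electronic energy at ωB97X-D/6-311+G(d,p)//B3LYP-D3(BJ)/def2-SVP in the gas phase.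

Turn now to the reaction energies, in the same order. The geometry's own level has a reaction energy that comes to -75.2 kcal/mol between the separate, relaxed molecules of the two sides, in electronic energy at B3LYP-D3(BJ)/def2-SVP in the gas phase. Its companion on the same basis set has a reaction energy that comes to -67.5 kcal/mol between the separate, relaxed molecules of the two sides, in electronic energy at B3LYP/def2-SVP//B3LYP-D3(BJ)/def2-SVP in the gas phase. On the second basis set, the calculation yields a reaction energy that comes to -71.3 kcal/mol between the separate, relaxed molecules of the two sides, in electronic energy at M06-2X/def2-TZVP//B3LYP-D3(BJ)/def2-SVP in the gas phase. Beside it stands a reaction energy that comes to -76.7 kcal/mol between the separate, relaxed molecules of the two sides, in electronic energy at PBE0-D3(BJ)/def2-TZVP//B3LYP-D3(BJ)/def2-SVP in the gas phase. Then comes a reaction energy that comes to -75.3 kcal/mol between the separate, relaxed molecules of the two sides, in electronic energy at ωB97M-V/def2-TZVP//B3LYP-D3(BJ)/def2-SVP in the gas phase. The remaining level has a reaction energy that comes to -76.2 kcal/mol between the separate, relaxed molecules of the two sides, in electronic energy at ωB97X-D/6-311+G(d,p)//B3LYP-D3(BJ)/def2-SVP in the gas phase.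

What remains is the distance of each barrier from the geometry's own level. Beginning with the shared basis set, from B3LYP-D3(BJ)/def2-SVP to B3LYP/def2-SVP//B3LYP-D3(BJ)/def2-SVP the barrier, counted from the separated molecules, rises by 7.7 kcal/mol; both barriers are in electronic energy in the gas phase. On the second basis set, from B3LYP-D3(BJ)/def2-SVP to M06-2X/def2-TZVP//B3LYP-D3(BJ)/def2-SVP the barrier, counted from the separated molecules, rises by 8.2 kcal/mol; both barriers are in electronic energy in the gas phase. Next, from B3LYP-D3(BJ)/def2-SVP to PBE0-D3(BJ)/def2-TZVP//B3LYP-D3(BJ)/def2-SVP the barrier, counted from the separated molecules, rises by 3.7 kcal/mol; both barriers are in electronic energy in the gas phase. Then, from B3LYP-D3(BJ)/def2-SVP to ωB97M-V/def2-TZVP//B3LYP-D3(BJ)/def2-SVP the barrier, counted from the separated molecules, rises by 5.5 kcal/mol; both barriers are in electronic energy in the gas phase. Finally, from B3LYP-D3(BJ)/def2-SVP to ωB97X-D/6-311+G(d,p)//B3LYP-D3(BJ)/def2-SVP the barrier, counted from the separated molecules, rises by 5.3 kcal/mol; both barriers are in electronic energy in the gas phase.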